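The bonds to make and to break can be read off the labelled drawing: `O=C(C(F)(F)F)[C:10]([CH:3]=[C:6]=[O:1])=[O:4].C1C[C:7](=[O:2])C1>>O=C(C(F)(F)F)[C:10]1=[CH:3][C:6](=[O:1])[O:2][C:7]2(CCC2)[O:4]1`. The step drawn here, read from left to right, is a [4+2] cycloaddition of an alpha-oxoketene with a carbonyl compound to a 1,3-dioxin-4-one.

Two new bonds have to be made, both between the two molecules: O4-C7 and C6-O2. Nothing on the drawing marks a bond as cut outright; what goes is double-bond character. C7-O2 drops to a single bond. O4-C10 drops to a single bond as well. C3-C6 drops to a single bond too, and C10-C3 rises to a double bond.

The alpha-oxoketene on the left is an open chain. Its ketene end is O1 double-bonded to C6, and C6 double-bonded to C3. C3 carries one hydrogen and is joined to C10, a ketone carbon with O4 as its oxygen. The other substituent on C10 is a trifluoroacetyl group, a second ketone carbonyl with a trifluoromethyl group on it.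

The other molecule is cyclobutanone, a four-membered ring of carbons with one ketone group. Its carbonyl carbon is C7 and its oxygen is O2.

The product is a single molecule with two rings. The new ring has six members. Going round it, the atoms are O4, C7, O2, C6, C3 and C10, and then O4 again. C7 carries O2, O4 and two methylene neighbours, and it is the one atom shared by the two rings. C6 bears O1 as a carbonyl oxygen and stands between O2 and C3. C10 bears O4 and the trifluoroacetyl group.

The energies are electronic, in the gas phase; both levels are run on one set of geometries, from B3LYP-D3(BJ)/def2-SVP; reaction energies are differences between the separate, relaxed molecules of the two sides. The reaction energy of this step is -28.6 kcal/mol at B3LYP-D3(BJ)/def2-SVP, -20.8 kcal/mol at B3LYP-D3(BJ)/def2-TZVP, a shift of +7.8 kcal/mol. In this class, with 473 steps counted, the median shift is +7.6 kcal/mol and eight of ten fall between +6.4 kcal/mol and +9.2 kcal/mol; among those counted, this step lies inside that span. For a further step of this class, add 7.6 kcal/mol to its reaction energy at B3LYP-D3(BJ)/def2-SVP to estimate the one at B3LYP-D3(BJ)/def2-TZVP, with a margin of 1.6 kcal/mol, that span's farthest reach from its median; such a margin covers the move from one level to the other and says nothing of the error left at the second. Applied to this step, the rule turns -28.6 kcal/mol into -21.0 kcal/mol (plus 7.6 kcal/mol), against -20.8 kcal/mol at B3LYP-D3(BJ)/def2-TZVP; 0.2 kcal/mol apart, inside the margin. This step's reaction energy is better taken from ωB97M-V/def2-TZVP, which on the same geometries gives -28.0 kcal/mol.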